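Which bonds change when this ring gives up carbon dioxide, and how far is its barrier corrected?

Start with the groups at the reacting atoms, as they stand in the drawing: `C[C@H:7]1[CH:5]=[C:8](OC(F)(F)F)[CH2:6][C:4](=O)[O:2]1>>C/[CH:7]=[CH:5]\[C:8](OC(F)(F)F)=[CH2:6].O=[C:4]=[O:2]`. The step drawn here, read from left to right, is a retro-hetero-Diels-Alder loss of carbon dioxide from a 3,6-dihydro-2-pyranone to a diene.

The reactant `C[C@H:7]1[CH:5]=[C:8](OC(F)(F)F)[CH2:6][C:4](=O)[O:2]1` is a six-membered ring built from C7, C5, C8, C6, C4 and O2. C7 is the ring carbon bound to O2; it carries a methyl group and one hydrogen, and it is a stereocentre as drawn. C5 carries one hydrogen and is joined to C8 by the one carbon-carbon double bond of the ring. C8 carries the trifluoromethoxy group, attached through its oxygen. C6 is a methylene carbon standing between C8 and C4. C4 is the carbonyl carbon: it holds a doubly bonded oxygen outside the ring and a single bond to the ring oxygen O2, and these atoms make up the ester group of the ring.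

Two ring bonds break: C6-C4 and C7-O2. These two bonds flank C4-O2, and that unit leaves the ring with its carbonyl oxygen. O2-C4 rises to a double bond. In the remaining chain of four carbons, C6-C8 rises to a double bond, C5-C7 rises to a double bond, and C8-C5 drops to a single bond.

What is new in the diene `[CH2:6]=[C:8](/[CH:5]=[CH:7]\C)OC(F)(F)F` is an open chain in place of the ring: C6 is a terminal methylene carbon, and C7 bears its methyl group, one hydrogen and no oxygen. The second product, `O=[C:4]=[O:2]`, holds C4 with a double bond to each of its two oxygens.

B3LYP-D3(BJ)/def2-SVP, gas phase, for energies, geometries and harmonic frequencies alike; in this class one molecule passes through the saddle point, and both barriers count from the reactant at its lowest located minimum. The energy that vibrations keep at absolute zero, the zero-point energy, differs between starting point and saddle point: that difference is added. The barrier goes from 40.3 kcal/mol in electronic energy to 37.9 kcal/mol with zero-point energy: by -2.4 kcal/mol. 491 reactions of the class are counted: their median correction is -2.5 kcal/mol, and four of five run from -2.8 kcal/mol to -2.1 kcal/mol. Among these reactions a correction of -2.5 kcal/mol brought the electronic barrier to the one with zero-point energy, within a margin of 0.4 kcal/mol, in at least four cases in five. Here: 40.3 kcal/mol less 2.5 kcal/mol leaves 37.8 kcal/mol, against 37.9 kcal/mol computed: 0.1 kcal/mol apart, inside the margin.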